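I start at the reactant end, with every bond still as drawn. The molecule is `N#Cc1ccc([C:4](/[CH:2]=[CH:8]\[CH:3]=[CH2:9])=[O:6])cc1`. I read the chain. O6 is doubly bonded to C4. C4 carries the benzene ring with the cyano group. Then C4 is singly bonded to C2, C2 is doubly bonded to C8, C8 is singly bonded to C3, and C3 is doubly bonded to C9, a terminal methylene end. I count six atoms from O6 to C9.

The product is `N#Cc1ccc([C:4]2=[CH:2][CH:8]=[CH:3][CH2:9][O:6]2)cc1`. O6 and C9 are now joined, so a six-membered ring has closed. I go through the bonds one by one. C9-O6 forms. C4-O6 drops to a single bond. C2-C4 rises to a double bond. C8-C2 drops to a single bond. C3-C8 rises to a double bond. C9-C3 drops to a single bond. One new bond, and five bonds that shift their order around the chain. The benzene ring and the cyano group are drawn the same on both sides. I leave them alone.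

Now my questions. How does the distance between C9 and O6 develop along the path? Where does the transition state lie? Do the six bonds change in one go or in separate phases? How high is the barrier?

I need conventions. For the bonding, bond orders are Wiberg bond orders in the IAO basis. For the energies, the level is B3LYP-D3(BJ)/def2-SVP in the gas phase and the energies are given in electronic energy, unless something else is named; a barrier is counted from the minimum at the reactant end of the path.

I take the question of phases at once, and along the path the bonds change in one stage. Good. I can watch the ring-closing contact as my marker.

I step onto the climb and look at the gap between the methylene end and the carbonyl oxygen. In the calculation, at 25% of the stretch of the path in which the bonds change the electronic energy at B3LYP-D3(BJ)/def2-SVP in the gas phase is 14.8 kcal/mol above the minimum at the reactant end of the path, with C9-O6 at 2.14 Å (bond order 0.20).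

The next thing to locate is the top. On the same scale, the transition state lies at 43% of the stretch of the path in which the bonds change. I also want a reading by the bonds themselves, and judged by how far the bond changes have come, the transition state is early.

Where is the marker bond midway through its own change? The computed path says that C9-O6 reaches half of its change at 52% of the stretch of the path in which the bonds change.

Now the height. The top of the path corresponds to a 16.3 kcal/mol barrier in electronic energy above the minimum at the reactant end of the path at B3LYP-D3(BJ)/def2-SVP in the gas phase. A second treatment on the same geometries yields a 16.8 kcal/mol barrier in electronic energy above the minimum at the reactant end of the path at ωB97M-V/def2-TZVP//B3LYP-D3(BJ)/def2-SVP in the gas phase.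

I move over the top and go on toward the ring. What remains to look at is the product end. Is the new bond there at a length that I can call a single bond between carbon and oxygen, and where does the energy stand relative to my starting minimum? I look once again at the same two atoms, close to the end of the stretch, where at 96% of the stretch of the path in which the bonds change the electronic energy at B3LYP-D3(BJ)/def2-SVP in the gas phase is 0.7 kcal/mol above the minimum at the reactant end of the path, with C9-O6 at 1.51 Å (bond order 0.87).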